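`C[C:3]1(C)[S:6][CH:4]=[CH:7][CH:1]=[C:8]1c1cccc(C#N)c1`

I start with what the drawing gives me. C3 carries two methyl groups and is bonded to S6. C8, its neighbour in the ring, carries an aryl ring with a cyano group in the meta position. C1, C7 and C4 each carry one hydrogen. The ring has six members. Going round it, I meet S6, C4, C7, C1, C8 and C3. C4 and C7 share a double bond. C1 and C8 share another. S6 has two single bonds and nothing else.

Now the whole change as drawn: `C[C:3]1(C)[S:6][CH:4]=[CH:7][CH:1]=[C:8]1c1cccc(C#N)c1>>C[C:3](C)=[C:8](c1cccc(C#N)c1)/[CH:1]=[CH:7]\[CH:4]=[S:6]`.

The step drawn here, read from left to right, is a six-electron ring opening of a 2H-thiopyran, in which the bond from sulfur to the saturated ring carbon breaks, to an open-chain thiocarbonyl compound with a cis middle double bond.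

I read the bonds off the two sides. S6-C3 breaks. S6-C4 rises to a double bond. C3-C8 rises to a double bond. C1-C7 rises to a double bond. C8-C1 drops to a single bond. C7-C4 drops to a single bond. The two methyl groups stay on C3. The aryl ring stays on C8. No bond of the cyano group changes in the drawing. On the right, the chain has C3 with its methyl groups at one end and S6 at the other.

That is the drawing done. I turn to the calculation and fix my terms. What follows is electronic energy at B3LYP-D3(BJ)/def2-SVP in the gas phase wherever nothing else is named, with each barrier counted from the minimum at the reactant end of the path. The bond orders are of Wiberg's kind, in the IAO basis.

I begin the walk at S6-C3, the bond that breaks. At 1% of the stretch of the path in which the bonds change the electronic energy at B3LYP-D3(BJ)/def2-SVP in the gas phase is 7.0 kcal/mol above the minimum at the reactant end of the path, with S6-C3 at 1.97 Å (bond order 0.89).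

Where along the way does S6-C3 reach the middle of its change? S6-C3 reaches half of its change at 47% of the stretch of the path in which the bonds change.

Where does the transition state lie? The transition state comes at 63% of that stretch.

What does S6-C3 look like at that point? At 63% of the stretch of the path in which the bonds change the electronic energy at B3LYP-D3(BJ)/def2-SVP in the gas phase is 22.6 kcal/mol above the minimum at the reactant end of the path, with S6-C3 at 2.65 Å (bond order 0.28).

How high is the saddle point? The climb comes out as a 22.6 kcal/mol barrier in electronic energy above the minimum at the reactant end of the path at B3LYP-D3(BJ)/def2-SVP in the gas phase. Beside it stands a 30.7 kcal/mol barrier in electronic energy above the minimum at the reactant end of the path at ωB97M-V/def2-TZVP//B3LYP-D3(BJ)/def2-SVP in the gas phase.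

How far has the bond change come at the transition state? Judged by how far the bond change has come at the transition state, 73% (under 40% early, over 60% late), the transition state is late; the per cent of the stretch says where it lies on the way, which is another measure.

I note the overall form of the path. The path runs in one stage.

Back to S6-C3, past the transition state. At 98% of the stretch of the path in which the bonds change the electronic energy at B3LYP-D3(BJ)/def2-SVP in the gas phase is 20.9 kcal/mol above the minimum at the reactant end of the path, with S6-C3 at 2.99 Å (bond order 0.08).

At 98% of that stretch the path is not yet at its end: the energy there lies 2.2 kcal/mol above the minimum at the product end of the path. For the step as a whole, the calculation finds a reaction energy in electronic energy between the minima at the two ends of the path at B3LYP-D3(BJ)/def2-SVP in the gas phase that comes to 18.7 kcal/mol.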